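Which bonds change, and between which labelled atoms, in the reaction `Br[C:9]#[N+:5][O-:6].C/[N:2]=[CH:7]/CC(F)(F)F>>C[N:2]1[C:9](Br)=[N:5][O:6][C@@H:7]1CC(F)(F)F`?

As drawn, from left to right, this step is a 1,3-dipolar cycloaddition of a nitrile oxide to an imine.

In the nitrile oxide `[O-:6][N+:5]#[C:9]Br`, a bromine atom sits on C9. C9 is joined by a triple bond to N5, which carries a formal positive charge, and N5 is bonded to O6, which carries a formal negative charge. The reacting part of this molecule is the chain of three atoms C9, N5 and O6, and bromine is its one substituent. In the imine `C/[N:2]=[CH:7]/CC(F)(F)F`, a methyl group sits on N2, and N2 is joined by a double bond to C7. C7 bears one hydrogen atom and a methylene group, and that methylene group carries the trifluoromethyl group. The trifluoromethyl group is thus one carbon removed from C7, and no fluorine atom sits on a reacting atom.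

Two bonds form, and they join the two ends of the chain to the two atoms of the imine double bond. C9-N2 forms between the carbon end of the chain and the imine nitrogen. O6-C7 forms between the oxygen end of the chain and the imine carbon. In the same step, C9-N5 drops to a double bond and N2-C7 drops to a single bond. Nothing leaves: every atom of the two molecules stands in the product.

The product `C[N:2]1[C:9](Br)=[N:5][O:6][C@@H:7]1CC(F)(F)F` holds a new five-membered ring, which runs through N2, C9, N5, O6 and C7 and carries no formal charge. C9 now bears the bromine atom and N2 the methyl group, while C7 bears four different groups and is drawn as a single stereocentre.

B3LYP-D3(BJ)/def2-SVP, gas phase, for energies, geometries and harmonic frequencies alike; in this class two molecules meet at the saddle point, and both barriers count from the separated molecules. Zero-point energy is what a molecule's vibrations keep at absolute zero; a barrier takes in its change from starting point to saddle point. 4.6 kcal/mol in electronic energy, 5.1 kcal/mol with zero-point energy: a correction of +0.5 kcal/mol. Four in five of 57 counted reactions of the class show a correction from +0.5 kcal/mol to +1.4 kcal/mol, median +0.8 kcal/mol. What to try on a further reaction of the class: add 0.8 kcal/mol, allow a margin of 0.6 kcal/mol; at least four cases in five stayed inside that. 4.6 kcal/mol plus 0.8 kcal/mol makes 5.4 kcal/mol; computed: 5.1 kcal/mol; the gap, 0.3 kcal/mol, lies inside the margin.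

How often such an estimate holds was counted on some computed cases of the class; for further cases it may hold less often.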